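`c1ccc([C:6]([O:5][CH2:2][CH:7]=[CH2:9])=[S:8])nc1>>c1ccc([C:6](=[O:5])[S:8][CH2:9][CH:7]=[CH2:2])nc1`

`c1ccc([C:6]([O:5][CH2:2][CH:7]=[CH2:9])=[S:8])cc1>>c1ccc([C:6](=[O:5])[S:8][CH2:9][CH:7]=[CH2:2])cc1`

Each of the two reactions drawn here, read from left to right, is a [3,3] rearrangement of an O-allylic thiono compound to the S-allylic thiolo compound, drawn as one step.

The 2-pyridyl member and the phenyl member share the same working core: C6 has a double bond to S8 and a single bond to O5, and O5 carries an allyl group, running from C2 on oxygen through C7 to the alkene end, C9. In both members, the S8-C9 bond forms and the O5-C2 bond breaks. The reacting ring has six atoms: C6, O5, C2, C7, C9 and S8. Around it, C6-O5 rises to a double bond, S8-C6 drops to a single bond, C2-C7 rises to a double bond, and C7-C9 drops to a single bond. Each product has C6 double-bonded to O5 and single-bonded to S8, with the allyl group now on sulfur through C9 and C2 as the new alkene end.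

The one change is the aromatic ring on C6. The 2-pyridyl member has a six-membered ring with one nitrogen, placed next to the ring carbon bonded to C6. The phenyl member has a carbon at that place. Either ring sits directly on C6, a reacting atom that keeps both O5 and S8 as neighbours. Those two atoms carry the bonds that break and form.

The energies at both levels rest on the geometries optimised at B3LYP-D3(BJ)/def2-SVP; the kind of energy and the medium stay the same throughout: electronic energy, in the gas phase; no lower barrier is named where the two lie within 1.0 kcal/mol; both members' barriers are counted from the reactant at its lowest located minimum.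

At B3LYP-D3(BJ)/def2-SVP one finds a barrier of 28.1 kcal/mol for the 2-pyridyl member and of 28.3 kcal/mol for the phenyl member: 0.2 kcal/mol apart, and so too close to call.

The 2-pyridyl member comes to a barrier of 25.8 kcal/mol at B3LYP-D3(BJ)/def2-TZVP, the phenyl member to one of 26.9 kcal/mol, a gap of 1.1 kcal/mol with the 2-pyridyl member as the lower.

From B3LYP-D3(BJ)/def2-SVP to B3LYP-D3(BJ)/def2-TZVP the 2-pyridyl member's barrier moves by -2.3 kcal/mol and the phenyl member's by -1.4 kcal/mol; with its sign, as the phenyl member's barrier less the 2-pyridyl member's, the gap reads +0.2 kcal/mol and then +1.1 kcal/mol: a move of 0.9 kcal/mol.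

With 143 pairs of 121 reactions of this class counted, a barrier's move has a median size of 1.4 kcal/mol, a gap's move one of 0.3 kcal/mol, and eight of ten gaps move by no more than 0.8 kcal/mol; among the 79 pairs with a called gap at B3LYP-D3(BJ)/def2-SVP the order is the same at B3LYP-D3(BJ)/def2-TZVP for 63, the other way round for none and too close to call for 16; this pair is one of those counted.

Turning to a further pair of the class, the gap at B3LYP-D3(BJ)/def2-SVP carries over to B3LYP-D3(BJ)/def2-TZVP as it is, within 0.8 kcal/mol in eight cases of ten; a barrier by itself moves by 1.4 kcal/mol in the median, at least twice as far as a gap (0.3 kcal/mol); these numbers are on the change of level alone, not on how true either level is.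

This pair's gap moves by 0.9 kcal/mol, beyond the 0.8 kcal/mol that eight of ten keep; too close to call at B3LYP-D3(BJ)/def2-SVP, the pair's order is called at B3LYP-D3(BJ)/def2-TZVP: the 2-pyridyl member has the lower barrier.

How often such an estimate holds was counted on some computed cases of the class; for further cases it may hold less often.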